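Begin with what the drawing can vouch for. `[H]/[N:3]=[N:1]\C` has a methyl group on N1 and a lone hydrogen on N3, with a double bond between these two nitrogens. `C[NH:4][CH2:9][NH2:7]` has a methyl group on N4, a methylene carbon C9 joining N4 to N7, and an amino group at N7 that carries H7. What must change to reach `[CH2:9]=[NH:7]` and `C[NH:4][N:1](C)[NH2:3]`? Two bonds form, N4-N1 and H7-N3. Two bonds break, N7-H7 and C9-N4. C9-N7 rises to a double bond, and N1-N3 drops to a single bond. At the saddle point the reacting atoms form a ring of six atoms: N1, N3, H7, N7, C9 and N4.

A sceptic then asks where the structures come from. The saddle point and the minima on both sides were optimised at B3LYP-D3(BJ)/def2-SVP, and each other level here is a single point on those geometries. Two things remain open. How high is the barrier at each level? And how far does each number stand from the one at the level of the geometry?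

For what follows, energies are given in electronic energy at B3LYP-D3(BJ)/def2-SVP in the gas phase, unless something else is named, and a barrier is counted from the separated molecules. The calculation arrives at a 43.0 kcal/mol barrier in electronic energy above the separated molecules at B3LYP-D3(BJ)/def2-SVP in the gas phase. What is left of that number with the dispersion term removed? The same structures come out with a 49.5 kcal/mol barrier in electronic energy above the separated molecules at B3LYP/def2-SVP//B3LYP-D3(BJ)/def2-SVP in the gas phase. What of a different level with a different basis set? Its single point brings a 52.6 kcal/mol barrier in electronic energy above the separated molecules at M06-2X/def2-TZVP//B3LYP-D3(BJ)/def2-SVP in the gas phase. One level remains to be asked, and there the saddle point stands at a 54.1 kcal/mol barrier in electronic energy above the separated molecules at ωB97M-V/def2-TZVP//B3LYP-D3(BJ)/def2-SVP in the gas phase.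

Now the products against the reactants, a separate question that needs its own numbers. The step carries a 16.0 kcal/mol reaction energy in electronic energy between the separate, relaxed molecules of the two sides at B3LYP-D3(BJ)/def2-SVP in the gas phase. With the dispersion term removed, the calculation has a 16.6 kcal/mol reaction energy in electronic energy between the separate, relaxed molecules of the two sides at B3LYP/def2-SVP//B3LYP-D3(BJ)/def2-SVP in the gas phase. The single point on the same minima supplies a 17.3 kcal/mol reaction energy in electronic energy between the separate, relaxed molecules of the two sides at M06-2X/def2-TZVP//B3LYP-D3(BJ)/def2-SVP in the gas phase. The remaining level gives the step a 17.4 kcal/mol reaction energy in electronic energy between the separate, relaxed molecules of the two sides at ωB97M-V/def2-TZVP//B3LYP-D3(BJ)/def2-SVP in the gas phase.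

What size has each shift in the barrier, taken one level at a time? Begin with the dispersion term: at B3LYP-D3(BJ)/def2-SVP, in electronic energy, the D3(BJ) dispersion term lowers the barrier, counted from the separated molecules, by 6.4 kcal/mol. Then the first of the two single points on the other basis set: going from B3LYP-D3(BJ)/def2-SVP to M06-2X/def2-TZVP//B3LYP-D3(BJ)/def2-SVP, in electronic energy in the gas phase, raises the barrier, counted from the separated molecules, by 9.5 kcal/mol. And for the remaining one, going from B3LYP-D3(BJ)/def2-SVP to ωB97M-V/def2-TZVP//B3LYP-D3(BJ)/def2-SVP, in electronic energy in the gas phase, raises the barrier, counted from the separated molecules, by 11.1 kcal/mol.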